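`c1c(/C=C/C([N:2]2[CH2:5][CH2:6][N:7]([CH2:4][CH2:1]2)[CH2:3]C2CCCCC2)=O)c(ccc1)[N+](=O)[O-]`

An acyl group sits on N2: a carbonyl, an alkene, then a nitrophenyl ring. On N7 sits C3, a methylene carrying a cyclohexyl ring. Between these groups lies the ring I care about. Here it is: `c1c(/C=C/C([N:2]2[CH2:5][CH2:6][N:7]([CH2:4][CH2:1]2)[CH2:3]C2CCCCC2)=O)c(ccc1)[N+](=O)[O-]`. I read the moving part off it: C1-C4-N7-C6-C5-N2. The neural network potential OrbMol v2 gave structures and energies. My subject is the ring itself. The step is a piperazine ring moving out of its chair. I look at the substituents. In the chair, C3 on N7 is axial. The path starts from this chair, which need not be the lower one. I trace the motion. From the chair the ring moves to a twist-boat.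

The forecaster took the start for the less favourable chair, with the cyclohexylmethyl arm on N7 axial and C3 suffering gauche contacts with the axial hydrogens on C5 and C1, and reckoned that this stored strain would trim both the barrier and the end-minus-start energy. N2, an amide nitrogen conjugated with the carbonyl, was taken to have flattened the ring at that end already, which made the transition state look cheaper to reach than in cyclohexane. The amide plane was seen as staying intact, with the carbonyl and its nitrophenyl alkene as spectators, though the partial double bond was thought to resist some twisting at C1 and C5. N7 was left free to adjust its pyramid as the ring twisted, and C3 was pictured swinging towards a pseudo-equatorial place in the twist-boat, with the cyclohexyl group simply rotating away. For the end point, the forecaster started from the usual gap between twist-boat and best chair, subtracted the axial penalty and allowed for some eclipsing near the amide. For the barrier, the cyclohexane value was reduced for the flattened amide end and a little for the axial relief.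

Now the calculation. The potential approximates ωB97M-V in def2-TZVPD. I read the energies next. Counting starts at the first minimum, in gas-phase electronic energy. The path crosses a saddle point 6.5 kcal/mol above the start. The path was followed from a single initial conformer. I set the forecast beside that saddle. The guess for the barrier, 8.5 kcal/mol, turned out 2.0 kcal/mol too high. The twist-boat faces 3.8 kcal/mol for the reverse step. The second minimum sits 2.7 kcal/mol above the first. The guess for the end minus the start, 3.5 kcal/mol, ended up 0.8 kcal/mol too high. The amide end and the amine end each get a reading. The total of the bond angles around N2 goes from about 360° in the chair to 360° in the transition state and to about 360° in the twist-boat. The sum of the three bond angles at N7 reads 334° at the saddle point, against about 335° in the chair and about 340° in the twist-boat. I end with the reach of this path. This is the first leg of a ring inversion; the way on to the other chair was not computed.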